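`CC[N+:4](=[CH2:3])[O-:8].C/[N:6]=[CH:9]/CC(F)F`

An ethyl group sits on N4 of the nitrone `CC[N+:4](=[CH2:3])[O-:8]`, and N4 also bonds to the methylene end C3 and to the oxygen O8; N4 carries the formal positive charge and O8 the formal negative one. A methyl group sits on N6 of the imine `C/[N:6]=[CH:9]/CC(F)F`. C9, the other atom of its double bond, carries one hydrogen and a methylene group bonded to a carbon with two fluorines and one hydrogen.

What do these two molecules give? The product side is one molecule, `CC[N:4]1[CH2:3][N:6](C)[C@@H:9](CC(F)F)[O:8]1`.

As drawn, from left to right, this step is a 1,3-dipolar cycloaddition of a nitrone to an imine.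

Which bonds are new, and which double bonds are gone? C3-N6 forms, and O8-C9 forms. C3-N4 drops to a single bond, and N6-C9 drops to a single bond.

What does the product look like at the reacting atoms? It holds a ring of five atoms: N4, C3, N6, C9 and O8, with N4 and O8 bonded to each other. N4 and O8 carry no formal charge there. C3 is a methylene group between N4 and N6. N6 now has three single bonds, to its methyl group, C3 and C9. C9 is drawn as a stereocentre, bearing hydrogen, O8, N6 and the fluorinated chain.

One set of geometries, optimised at B3LYP-D3(BJ)/def2-SVP, serves both levels; each reaction energy is taken between the separate, relaxed molecules of the two sides; electronic energies in the gas phase are used throughout.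

The reaction energy of this step is -18.2 kcal/mol at B3LYP/def2-SVP, -24.9 kcal/mol at B3LYP-D3(BJ)/def2-SVP; the shift is -6.7 kcal/mol.

Within the class, over 73 counted steps, the shift has a median of -7.5 kcal/mol, eight of ten from -8.5 kcal/mol to -6.2 kcal/mol; this step, one of those counted, lies inside that span.

As to a further step of the class, its reaction energy at B3LYP/def2-SVP less 7.5 kcal/mol stands for the one at B3LYP-D3(BJ)/def2-SVP, allowing 1.3 kcal/mol, as far as that span reaches from the median; such a margin covers the move from one level to the other and says nothing of the error left at the second.

Worked on this step, -18.2 kcal/mol less 7.5 kcal/mol makes -25.7 kcal/mol; the value computed at B3LYP-D3(BJ)/def2-SVP is -24.9 kcal/mol; the two values lie 0.8 kcal/mol apart, inside the margin.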